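Look at the reacting atoms in `C=CC[N+:9](=[CH2:6])[O-:3].CCOC(=O)[C:7]#[CH:5]>>C=CC[N:9]1[CH2:6][CH:5]=[C:7](C(=O)OCC)[O:3]1` and ask what sits on each of them.

The step drawn here, read from left to right, is a 1,3-dipolar cycloaddition of a nitrone to an alkyne.

What is the molecule on the left? It is a nitrone: its nitrogen, N9, carries an allyl group and a formal positive charge, and it has a double bond to C6, a methylene end. O3, also on N9, carries the formal negative charge. And its partner? That is ethyl propiolate, whose triple bond joins C5, which bears one hydrogen, to C7, which bears the ethyl ester group.

Which end meets which? You can read that off the product, `C=CC[N:9]1[CH2:6][CH:5]=[C:7](C(=O)OCC)[O:3]1`. C6-C5 forms, joining the methylene end to the hydrogen-bearing alkyne carbon. O3-C7 forms, joining the oxygen to the ester-bearing carbon. Which bonds are gone? In the drawing, none is lost outright, but C6-N9 drops to a single bond and C5-C7 drops from a triple to a double bond. The product is a neutral ring of five atoms, which you read round as N9, C6, C5, C7 and O3, and it has no formal charges.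

The geometries come from B3LYP-D3(BJ)/def2-SVP and stay the same at both levels; the energies are electronic, in the gas phase; each reaction energy is taken between the separate, relaxed molecules of the two sides.

From B3LYP/def2-SVP to B3LYP-D3(BJ)/def2-SVP this step's reaction energy goes from -49.1 kcal/mol to -54.3 kcal/mol; the shift is -5.2 kcal/mol.

Within the class, over 416 counted steps, the shift has a median of -6.9 kcal/mol, eight of ten from -8.7 kcal/mol to -5.4 kcal/mol; among those counted, this step lies over that span.

Given a further step of the class, its reaction energy at B3LYP/def2-SVP less 6.9 kcal/mol stands for the one at B3LYP-D3(BJ)/def2-SVP, allowing 1.8 kcal/mol, as far as that span reaches from the median; what the margin covers is the shift's spread among the counted steps, not the error of either level.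

Worked on this step, -49.1 kcal/mol less 6.9 kcal/mol makes -56.0 kcal/mol, where B3LYP-D3(BJ)/def2-SVP gives -54.3 kcal/mol; the difference, 1.7 kcal/mol, is inside the margin; a step beyond the span's end nearer the median can still lie inside the margin, which is the span's longer side.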